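`C=C/[CH:6]=[N+:2](\C)[CH2-:4].CS[C:1]#[CH:7]>>C=C[C@H:6]1[N:2](C)[CH2:4][C:1](SC)=[CH:7]1`

`C=C/[CH:6]=[N+:2](\C)[CH2-:4].COC[C:1]#[CH:7]>>C=C[C@@H:6]1[N:2](C)[CH2:4][C:1](COC)=[CH:7]1`

One class holds both reactions shown: taken from left to right as drawn, either one is a 1,3-dipolar cycloaddition of an azomethine ylide to an alkyne.

Same in both reactions: the left-hand side holds the azomethine ylide, with N2 carrying a methyl group and a formal plus charge, C4 a methylene end with a formal minus charge, and C6 double-bonded to N2 and carrying a vinyl group. Its partner is a terminal alkyne, C1 triple-bonded to C7, with a hydrogen on C7. The right-hand side is one molecule, a five-membered ring running N2, C4, C1, C7, C6, with no formal charges. New on the right: C6-C7 and C4-C1, two bonds that form and close the ring. C6-N2 drops to a single bond, and C7-C1 goes from triple to double, the one double bond in the ring. No link between two atoms is lost outright.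

The change is the group on C1. In the methylthio member, sulfur sits directly on C1 and carries a methyl group; in the methoxymethyl member, a methylene carbon sits on C1 and carries the oxygen of a methoxy unit. On each side the group is on C1, an atom whose bonds change: on the left an alkyne carbon, on the right the ring alkene carbon holding the C4-C1 bond.

Which member has the lower, that is the more negative, reaction energy is said only for differences above 1.0 kcal/mol; a reaction energy is, for both members, the difference between the separate, relaxed molecules of the two sides, left-hand side subtracted from right-hand side; the level B3LYP-D3(BJ)/def2-SVP and electronic energy are common to the four reaction energies; the four numbers rest on the structures optimised in the gas phase.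

The methylthio member's reaction energy in the gas phase amounts to -80.3 kcal/mol, the methoxymethyl member's to -78.8 kcal/mol: the methylthio member is lower in reaction energy by 1.5 kcal/mol.

Taken in a conductor-like polarizable continuum model of toluene, the reaction energy is -77.9 kcal/mol in the methylthio member's case and -76.2 kcal/mol in the methoxymethyl member's; the methylthio member's reaction energy is the lower of the two, by 1.7 kcal/mol.

Subtracting the methylthio member's reaction energy from the methoxymethyl member's gives the energy of a formal exchange: the methoxymethyl member's reaction forwards, the methylthio member's backwards.

The methylthio member's reaction energy shifts by +2.4 kcal/mol between the gas phase and the conductor-like model of toluene; the methoxymethyl member's shifts by +2.6 kcal/mol; the difference reads +1.5 kcal/mol in the gas phase and +1.7 kcal/mol in the conductor-like model of toluene and so changes by 0.2 kcal/mol.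

In this class, where 545 pairs of 374 reactions are counted, a reaction energy shifts by 2.3 kcal/mol in the median, a difference by 0.4 kcal/mol (sizes only); eight in ten differences change by 0.8 kcal/mol at most; a lower member is named in the gas phase in 468 pairs; in the conductor-like model of toluene that member stays lower in 462, gives way in none, and the call is too close in 6; this pair was itself counted.

On a further pair from this class, the difference in the gas phase is kept as the estimate in the conductor-like model of toluene, with 0.8 kcal/mol either way covering eight cases out of ten; of the 468 ranked pairs the ranking survives in 462; single reaction energies are shifted at least twice as much, 2.3 kcal/mol against 0.4 kcal/mol in the median; the counts compare one setting with the other and give no verdict on the continuum model.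

This pair: a change of 0.2 kcal/mol in the difference, within the 0.8 kcal/mol that covers eight pairs in ten; and the methylthio member keeps the lower reaction energy from the gas phase to the conductor-like model of toluene.

How often such an estimate holds was counted on some computed cases of the class; for further cases it may hold less often.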